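`CCC/[C:6](C)=[S+:4]/[O-:5].[CH:9]#[CH:8]`

Five atoms make up the ring in which the bonds change: C6, S4, O5, C8 and C9. The reaction as drawn: `CCC/[C:6](C)=[S+:4]/[O-:5].[CH:9]#[CH:8]>>CCC[C@:6]1(C)[S:4][O:5][CH:8]=[CH:9]1`. The left-hand molecule is the oxide of a thioketone: C6 is double-bonded to S4, S4 has a single bond to O5, and the drawing puts a positive formal charge on S4 and a negative one on O5. C6 carries two alkyl groups, a methyl and a propyl chain. The partner is ethyne, with no substituents: C8 and C9 share the triple bond and each has one hydrogen. C6 and O5 are the two ends of the three-atom unit, and the two alkyne carbons add across them. C6-C9 forms at one end and O5-C8 forms at the other. C6-S4 drops to a single bond, and C9-C8 drops from triple to a double bond. New in the product: a neutral five-membered ring with a carbon-carbon double bond, and C6 as a stereocentre with four different substituents.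

This reaction's class has a card (the numbers of one class's reactions, counted together), which rests on 30 reactions of our own computing; each is, as drawn, a 1,3-dipolar cycloaddition of a sulfine (a thiocarbonyl oxide) to an alkyne; these reactions all pair a thiocarbonyl S-oxide with ethyne or a disubstituted alkyne. Measured from the separated molecules, every barrier here is an electronic energy at ωB97M-V/def2-TZVP//B3LYP-D3(BJ)/def2-SVP in the gas phase. The card's barriers have a median of 21.7 kcal/mol; eight of ten lie between 15.3 kcal/mol and 24.7 kcal/mol. For a member left out, the estimate by the others' median lies 3.0 kcal/mol from its calculated barrier on the mean; it comes within two kcal/mol for 40% of the members. Estimated from the other members alone, this reaction's barrier is 21.7 kcal/mol. The barrier that the calculation finds for this reaction is 24.7 kcal/mol. Against the card's middle eight tenths this barrier lies at the span's upper edge, within 0.1 kcal/mol of that end. Estimate and calculation lie 3.0 kcal/mol apart, the estimate too low; on the mean the card errs by 3.0 kcal/mol, so this miss is about as large. At the saddle point, eight of ten of the card's reactions show C6-C9 at 2.17 Å to 2.44 Å; estimate 2.29 Å, calculation 2.20 Å; eight of ten of the card's reactions show O5-C8 at 1.89 Å to 2.25 Å; estimate 2.15 Å, calculation 2.17 Å.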